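`COC(=O)C[C:7]#[C:1][CH2:8][O:4][C:9](C)=[CH2:5]`

What does the group on C7 do to this rearrangement when (methoxycarbonyl)methyl gives way to (trimethylsilyl)methyl? Let us put the (methoxycarbonyl)methyl member on the board: `COC(=O)C[C:7]#[C:1][CH2:8][O:4][C:9](C)=[CH2:5]>>COC(=O)C[C:7]([CH2:5][C:9](C)=[O:4])=[C:1]=[CH2:8]`. Its partner in the comparison is `C=C(C)OCC#CC[Si](C)(C)C`, and the two differ in that one group alone.

We read the drawing from left to right. C5-C7 forms and O4-C8 breaks. C9-O4 rises to a double bond, C8-C1 rises to a double bond, C1-C7 drops from a triple to a double bond, and C5-C9 drops to a single bond. The reacting atoms C5, C9, O4, C8, C1 and C7 form a ring of six atoms at the transition state. The varied group stands directly on C7, an atom that gains a bond.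

That leaves us with a few open questions. How high is each barrier? How long is C5-C7 at each saddle point, and how long is O4-C8? What charge sits on the reacting atoms, and where does each step end?

We begin by fixing our ground: here the level is ωB97M-V/def2-TZVP//B3LYP-D3(BJ)/def2-SVP in the gas phase, energies are told in electronic energy and a barrier is measured from the reactant at its lowest located minimum, save where something else is named. With the swap made in the calculation, from the (methoxycarbonyl)methyl member to the (trimethylsilyl)methyl member the barrier in electronic energy above the reactant at its lowest located minimum at ωB97M-V/def2-TZVP//B3LYP-D3(BJ)/def2-SVP in the gas phase goes up by 2.4 kcal/mol, from 30.1 kcal/mol to 32.5 kcal/mol. Beside it we set a second pair of barriers: the barrier in electronic energy above the reactant at its lowest located minimum at B3LYP-D3(BJ)/def2-SVP in the gas phase for the (trimethylsilyl)methyl member, 27.8 kcal/mol, is higher than that for the (methoxycarbonyl)methyl member, 25.3 kcal/mol.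

Now we go to the saddle points, and the charges are IAO charges and the bond orders are of Wiberg's kind, in the IAO basis, at B3LYP-D3(BJ)/def2-SVP. The group stands on C7, and the bond to ask about now is C5-C7. In the optimised structures, C5-C7 at the transition state of the (methoxycarbonyl)methyl member, 2.10 Å, is shorter than that bond at the transition state of the (trimethylsilyl)methyl member, 2.20 Å. Then we cross the ring to the bond that breaks. For this one, O4-C8 at the transition state of the (trimethylsilyl)methyl member, 1.82 Å, is longer than that bond at the transition state of the (methoxycarbonyl)methyl member, 1.72 Å.

Let us turn to the charges. C5 is the carbon that bonds to C7. Here the charge on C5 at the transition state of the (methoxycarbonyl)methyl member, -0.33 e, and that at the transition state of the (trimethylsilyl)methyl member, -0.33 e, are about the same. The atom that bears the group carries a charge of -0.01 e on C7 at the transition state of the (methoxycarbonyl)methyl member, against a charge of 0.01 e on C7 at the transition state of the (trimethylsilyl)methyl member. At the breaking bond, one saddle point carries a charge of -0.40 e on O4 at the transition state of the (methoxycarbonyl)methyl member and a charge of -0.10 e on C8. The other carries a charge of -0.42 e on O4 at the transition state of the (trimethylsilyl)methyl member and a charge of -0.12 e on C8.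

Where does each saddle point stand on its path? The transition state of the (methoxycarbonyl)methyl member is early, and the transition state of the (trimethylsilyl)methyl member is central. How do the two drawn bonds stand to each other in the ester-bearing member? At the transition state of the (methoxycarbonyl)methyl member, C5-C7 and O4-C8 are about equally far along.

Where do the two steps end? We write the products on the board, `C=C=C(CC(C)=O)CC(=O)OC` and `C=C=C(CC(C)=O)C[Si](C)(C)C`. For these two endpoints, the calculation has it that the reaction energy in electronic energy between the reactant and the product, each at its lowest located minimum at ωB97M-V/def2-TZVP//B3LYP-D3(BJ)/def2-SVP in the gas phase for the (trimethylsilyl)methyl member, -18.9 kcal/mol, is higher than that for the (methoxycarbonyl)methyl member, -26.0 kcal/mol.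

And the O4-C8 distance at the transition state, how does it go along with the barrier?

In this pair the lower barrier in electronic energy above the reactant at its lowest located minimum at ωB97M-V/def2-TZVP//B3LYP-D3(BJ)/def2-SVP in the gas phase goes with the shorter O4-C8 distance at the transition state.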